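Notes to self on this fragmentation, starting from the drawing. The reactant is `C=[C:5](O)[C:4](=C)/[C:6](C)=[CH:9]\[NH2:1]`. N1 is a primary amino nitrogen; it carries H1 and sits on C9, the hydrogen-bearing end of a double bond to C6. C6 has a methyl group and is singly bonded to C4. C4 bears a terminal methylene and is singly bonded to C5. C5 has a hydroxyl group and a methylene of its own. The products are `[H]/[N:1]=[CH:9]/[C:6](C)=[C:4]=C` and `C=[CH:5]O`.

What has to happen, read off both sides. C5-H1 forms. N1-H1 breaks and C5-C4 breaks. N1-C9 rises to a double bond, C6-C9 drops to a single bond, and C4-C6 rises to a double bond. C4 keeps its methylene, so it ends up with two cumulated double bonds. The reacting atoms N1, H1, C5, C4, C6 and C9 form a ring of six atoms at the transition state.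

Now the blind view from the structures alone. The forecaster reasoned that no intermediate was plausible, so the whole event should pass through one transition state. The forecaster thought the product side would pay for the cumulated double bonds and for giving up a carbon-carbon single bond. It reasoned that the energy would therefore go up toward the products, and that the transition state should lie late. The forecaster argued that the bond from nitrogen to hydrogen was weak and polar, so N1-H1 was expected to change before C5-C4. The stiff carbon-carbon bond was expected to give way only once the new double bond at C4-C6 was developing. For the barrier the forecaster assumed a value typical of fragmentations of this type.

Conventions before any number: the level is B3LYP-D3(BJ)/def2-SVP in the gas phase and the energies are given in electronic energy, unless something else is named; a barrier is counted from the minimum at the reactant end of the path. Also, charges are IAO charges and bond orders are Wiberg bond orders in the IAO basis.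

Walking the path from the reactant end, look at where H1 stands relative to N1 and C5, and at the C5-C4 distance: 3% into the stretch of the path in which the bonds change, the electronic energy at B3LYP-D3(BJ)/def2-SVP in the gas phase stands at 21.8 kcal/mol above the minimum at the reactant end of the path; C5-H1 is 1.98 Å long (bond order 0.03), N1-H1 is 1.01 Å long (0.87), C5-C4 is 1.64 Å long (0.93).

Next question: how high is the top? The climb comes out as a 69.4 kcal/mol barrier in electronic energy above the minimum at the reactant end of the path at B3LYP-D3(BJ)/def2-SVP in the gas phase. Right beside it goes the second level, with a 75.7 kcal/mol barrier in electronic energy above the minimum at the reactant end of the path at ωB97M-V/def2-TZVP//B3LYP-D3(BJ)/def2-SVP in the gas phase. On the height: the blind forecast of 40.0 kcal/mol for the barrier in electronic energy above the minimum at the reactant end of the path at B3LYP-D3(BJ)/def2-SVP in the gas phase was 29.4 kcal/mol too low.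

Where does the top sit? The transition state comes at 45% of the stretch of the path in which the bonds change. The blind forecast that the transition state would be late holds: judged by how far the bond changes have come, the transition state is late.

Past the top, the thing to check is whether H1 has settled on C5 and how far apart the two fragments are: 74% into the stretch of the path in which the bonds change, the electronic energy at B3LYP-D3(BJ)/def2-SVP in the gas phase stands at 59.1 kcal/mol above the minimum at the reactant end of the path; C5-H1 is 1.10 Å long (bond order 0.81), N1-H1 is 1.74 Å long (0.11), C5-C4 is 2.28 Å long (0.13).

Regarding the form of the profile, the blind forecast that the path would run in one stage holds: the path runs in one stage.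

That leaves the sequence of the bond changes. For the two bonds to H1, along the path N1-H1 and C5-H1 change together. As for the hydrogen transfer against the carbon-carbon cleavage, the blind forecast that N1-H1 would change before C5-C4 along the path stays open: the calculation does not settle it.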